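`[CH:4]#[N+:9][O-:2].C/[N:7]=[CH:5]/CC(F)F`

What does putting chlorine in place of hydrogen on C4 do to the addition of a nitrile oxide across the carbon-nitrogen double bond of an imine?

The one change is the group on C4: hydrogen in the hydrogen member, `[CH:4]#[N+:9][O-:2].C/[N:7]=[CH:5]/CC(F)F>>C[N:7]1[CH:4]=[N:9][O:2][C@H:5]1CC(F)F`, and chlorine in the chloro member, `Cl[C:4]#[N+:9][O-:2].C/[N:7]=[CH:5]/CC(F)F>>C[N:7]1[C:4](Cl)=[N:9][O:2][C@@H:5]1CC(F)F`. The imine partner is the same in both. Reading the drawings, C4 is triple-bonded to N9, N9 carries O2, and N7 is double-bonded to C5. C4-N7 and O2-C5 form, C4-N9 drops to a double bond, N7-C5 drops to a single bond, and a five-membered ring of C4, N9, O2, C5 and N7 closes. The changed group therefore stands directly on an atom that gains a bond.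

Three questions are open. How high is the barrier in each member? How long is each new bond at the transition state? Where does the step end?

For the energies, here the level is ωB97M-V/def2-TZVP//B3LYP-D3(BJ)/def2-SVP in the gas phase, energies are told in electronic energy and a barrier is measured from the separated molecules, save where something else is named. In the calculation, going from the hydrogen member to the chloro member lowers the barrier in electronic energy above the separated molecules at ωB97M-V/def2-TZVP//B3LYP-D3(BJ)/def2-SVP in the gas phase by 5.6 kcal/mol, from 11.8 kcal/mol to 6.2 kcal/mol. With the method used for the geometries, the barrier in electronic energy above the separated molecules at B3LYP-D3(BJ)/def2-SVP in the gas phase for the hydrogen member, 6.9 kcal/mol, is higher than that for the chloro member, 0.9 kcal/mol.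

Now the transition state of each member, bond by bond. The group stands on C4. The bond to ask about now is C4-N7, the new bond at that atom. At this bond, C4-N7 at the transition state of the chloro member, 2.06 Å, is longer than that bond at the transition state of the hydrogen member, 1.99 Å. The second new bond joins O2 to C5. The optimised hydrogen structure has O2-C5 at 2.62 Å at the transition state of the hydrogen member, and the chloro structure has O2-C5 at 2.65 Å at the transition state of the chloro member.

How far has each bond come? For the progress of the bonds, bond orders are Wiberg bond orders in the IAO basis, at B3LYP-D3(BJ)/def2-SVP. Within a single structure, C4-N7 is further along than O2-C5 at the transition state of the hydrogen member. Looking at the pair, the two members are about the same in the mean share of their change in bond order that the two forming bonds have made and the synchronicity, all at the transition state. On the position along the path, the transition state is early in both members.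

The step ends in the ring as drawn, with N7 bonded to C4 and C5, and O2 bonded to C5. For the two products, the reaction energy in electronic energy between the separate, relaxed molecules of the two sides at ωB97M-V/def2-TZVP//B3LYP-D3(BJ)/def2-SVP in the gas phase for the chloro member, -55.9 kcal/mol, is lower than that for the hydrogen member, -45.5 kcal/mol.

Does the C4-N7 distance at the transition state go along with the barrier here?

In this pair the lower barrier in electronic energy above the separated molecules at ωB97M-V/def2-TZVP//B3LYP-D3(BJ)/def2-SVP in the gas phase goes with the longer C4-N7 distance at the transition state.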